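Notes to self on this step. Groups first. In the nitrile oxide `Cl[C:4]#[N+:9][O-:7]` a chlorine sits on C4, C4 is triple-bonded to N9, and N9 carries O7; as drawn, N9 has the formal plus charge and O7 the formal minus. So the three-atom unit C4, N9, O7 has chlorine on one end and an oxygen with nothing else on it at the other. In the alkyne `COC(=O)[C:3]#[C:1]C(F)(F)F` each of the two triple-bonded carbons carries one group: C3 holds the methyl ester through its carbonyl carbon, and C1 holds the trifluoromethyl group. Neither alkyne carbon has a hydrogen. The two alkyne ends are different, so the pairing of ends has to be read off the product, `COC(=O)[c:3]1[c:4](Cl)[n:9][o:7][c:1]1C(F)(F)F`. There the ring runs C3, C4, N9, O7, C1 and back to C3: five atoms, an isoxazole. Three of them come from the nitrile oxide and two from the alkyne. Chlorine stays on C4, the ester stays on C3, and the trifluoromethyl group stays on C1, all outside the ring. Nothing leaves: the two partners join whole.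

Now the bonds. C4 bonds to C3, the carbon with the ester, and O7 bonds to C1, the carbon with the trifluoromethyl group. So C4-C3 forms and O7-C1 forms, two new bonds in the same step. C4-N9 and C3-C1 are triple as drawn in the partners, and both are ring bonds of the isoxazole. At the transition state the reacting atoms C1, C3, C4, N9 and O7 form a ring of five atoms. How high is that saddle point?

Each number in a solvent rests on single points at the gas-phase geometries, in electronic energy at B3LYP-D3(BJ)/def2-SVP, and is set against the gas phase; the barrier is counted from the complex of the two partners; up to 0.5 kcal/mol counts as about the same. The calculation gives a barrier of 9.1 kcal/mol in the gas phase. For acetonitrile, the conductor-like model raises the barrier by 0.9 kcal/mol; SMD raises it by 0.9 kcal/mol. For toluene, the conductor-like model raises the barrier by 0.4 kcal/mol; SMD raises it by 0.6 kcal/mol: the first counts as about the same as in the gas phase. In the conductor-like model the barrier comes out about the same in acetonitrile and in toluene: 0.5 kcal/mol apart. The charges are IAO charges. The labelled atoms are, as drawn, C4, N9 and O7 of the nitrile oxide and the alkyne carbons C3 and C1; C4-C3 and O7-C1 form at them, and N9-O7, C4-N9 and C3-C1 remain with reduced bond order. Signs aside, the labelled atoms bear 0.19 e less charge at the transition state than at the reactant end of the path. Of every 100 steps computed alike whose labelled atoms bear over 0.10 e less charge, signs aside, at the transition state, acetonitrile in the conductor-like model lowers the barrier in 31, leaves it about the same in 35 and raises it in 34: this step is one of the 34 with the higher barrier; in SMD acetonitrile raises this step's barrier.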